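`c1cncc([C:6]([CH:2]=[C:10]=[O:3])=[O:7])c1.C[C:1]#[CH:8]`

Two bonds have to be made, O7-C8 and C10-C1, in this reaction: `c1cncc([C:6]([CH:2]=[C:10]=[O:3])=[O:7])c1.C[C:1]#[CH:8]>>C[c:1]1[c:10](=[O:3])[cH:2][c:6](-c2cccnc2)[o:7][cH:8]1`. The step drawn here, read from left to right, is a [4+2] cycloaddition of an alpha-oxoketene with an alkyne to a 4H-pyran-4-one.

Take the two partners in turn. One is `[O:3]=[C:10]=[CH:2][C:6](=[O:7])c1cccnc1`. Its chain runs from the ketone carbon C6, which holds O7 as its carbonyl oxygen, through C2, which carries one hydrogen, to the ketene carbon C10, which holds O3. The other partner is `[CH:8]#[C:1]C`, propyne: a triple bond joins C1, which carries the methyl group, to C8, which carries the terminal hydrogen.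

Nothing leaves in this step. Every atom of both partners ends up in the product, `C[c:1]1[cH:8][o:7][c:6](-c2cccnc2)[cH:2][c:10]1=[O:3]`, and the drawing shows no bond cut outright. The work is in the connections and the bookkeeping of bond orders. The carbonyl oxygen O7 bonds to the hydrogen-bearing alkyne carbon C8, and the ketene carbon C10 bonds to the methyl-bearing alkyne carbon C1. The remaining changes run around the chain. O7-C6 drops to a single bond, which turns the old ketone oxygen into a ring oxygen. C2-C10 drops to a single bond as well. C6-C2 rises to a double bond. C8-C1 goes from a triple bond to a double bond. O3-C10 is drawn double on both sides of the arrow.

Counting around the product, the new ring has six atoms: O7, C8, C1, C10, C2 and C6.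

Now for what the reacting atoms carry. C6 bears the pyridine ring, joined through a ring carbon that is separated from the ring nitrogen by one other carbon. None of the bonds of that pyridine ring is among those that change. C1 bears the methyl group. C2 and C8 each bear one hydrogen. C10 bears O3 and no other substituent. In the product, then, the pyridine ring stands on C6, next to the ring oxygen O7, and the methyl group stands on C1, next to the carbonyl carbon C10. C2 lies between C6 and C10, and C8 lies between O7 and C1, each still with its hydrogen.

Counted from the complex of the two partners, the energies are electronic, at B3LYP-D3(BJ)/def2-SVP in the gas phase; how far a bond has come is measured by the share made of its change in Wiberg bond order from end to end of the path. This step's barrier is 21.3 kcal/mol and its reaction energy -57.3 kcal/mol. The saddle point in numbers: O7-C8 2.19 Å (bond order 0.20) and C10-C1 2.09 Å (bond order 0.34). 25%: so far, on the mean, the two forming bonds have come at the saddle point; over 286 steps of the class, computed alike, the median is 24%, and the middle eight tenths run from 15% to 27%: this step lies inside that span. These steps split at their median reaction energy, -58.4 kcal/mol: the more downhill half has its saddle points at a median of 23%, the other half at 25%: in this class the bonds have come less far at the saddle points of the more downhill steps; this step is of the less downhill half. Beside two other classes computed alike, from the most downhill on, each with its median reaction energy and the median of how far the bonds have come at its saddle points: this step's class, 286 steps: -58.4 kcal/mol, 24%; an uncatalysed four-centre hydrosilylation of an imine, 47 steps: -28.6 kcal/mol, 46%; a [2,3]-sigmatropic rearrangement of a propargylic sulfenate to an allenyl sulfoxide, 72 steps: +4.1 kcal/mol, 50%. In 0 of every 100 steps of this step's class the bond that stands in O7-C8's place is further along at the saddle point than the one in C10-C1's, in 66 the other way round; in 34 the two are level or no call can be made; in this step C10-C1 is the further along. A next step of this step's class has 9 points to allow for around the class's median: eight of ten or more of its steps keep within that; less far the more downhill that next step is. At the more reliable ωB97M-V/def2-TZVP the median reaction energy for the [2,3]-sigmatropic rearrangement of a propargylic sulfenate to an allenyl sulfoxide would be about -4 kcal/mol in place of +4.1 kcal/mol, so over half of the steps counted for it are downhill, not uphill.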